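Methyl, amino and hydroxyl groups stand on or next to the reacting atoms of the step `C/[N:6]=[C:3](N)/[C:9](C)=[CH:7]/O>>C[N:6]1[C:3](N)=[C:9](C)[C@@H:7]1O`. Steps of two public data sets, computed anew, with the same pattern of forming, breaking and order-changing bonds between the same elements make up its class.

The reactant `C/[N:6]=[C:3](N)/[C:9](C)=[CH:7]/O` is an open chain with no ring. Its backbone runs from N6 through C3 and C9 to C7 and carries two double bonds, one between N6 and C3 and one between C9 and C7, with a single bond between C3 and C9. N6 bears a methyl group and no hydrogen. C3 bears an amino group, and with N6 beside it that carbon holds two nitrogens, the mark of an amidine. C9 bears a methyl group and no hydrogen. C7, at the other end of the backbone, bears a hydroxyl group and one hydrogen, and with its double bond to C9 this end is an enol. N6 and C7 are the two ends of the backbone, and as drawn they share no bond.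

The step joins these two ends: C7-N6 forms, and it is the one new bond. C9-C7 drops to a single bond, C3-C9 rises to a double bond, and C3-N6 drops to a single bond. No bond breaks and no hydrogen changes its atom, and the amino group, the hydroxyl group and both methyl groups stay on the atoms that bore them. At the saddle point the reacting atoms form a ring of four atoms.

The product `C[C:9]1=[C:3](N)[N:6](C)[C@H:7]1O` is a four-membered ring of one nitrogen and three carbons, with its one double bond between C3 and C9. N6 now bears three single bonds, and C7 bears N6, C9, the hydroxyl group and a hydrogen, as a stereocentre in the drawing.

Geometries from B3LYP-D3(BJ)/def2-SVP; on them electronic energies in the gas phase, barriers from the minimum at the reactant end of the path. The barrier of this step: 35.7 kcal/mol at B3LYP/def2-SVP; 36.1 kcal/mol at B3LYP-D3(BJ)/def2-SVP; the move, +0.4 kcal/mol. The class's own record, 261 steps computed alike: a median move of -0.1 kcal/mol, eight of ten from -0.7 kcal/mol to +0.4 kcal/mol: this step lies at the upper edge of that span. Between B3LYP/def2-SVP and B3LYP-D3(BJ)/def2-SVP the class's median move is small, -0.1 kcal/mol: on a next step of this class computed alike it is the allowance that counts: 0.6 kcal/mol around the barrier at B3LYP/def2-SVP with the median added, as in eight of ten or more of these steps. For this step the sum is 35.6 kcal/mol and the barrier at B3LYP-D3(BJ)/def2-SVP 36.1 kcal/mol: 0.5 kcal/mol apart, within the allowance; with nothing added the two barriers lie 0.4 kcal/mol apart; this step is one of the 261 steps counted.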